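`CC[N:6]=[N+:5]=[N-:2].CC(=O)c1ccc([C:3]#[CH:7])cc1`

Question: when the group on N6 of the azide changes across four members and the alkyne stays the same, what changes in the cycloaddition, and how high is each barrier?

Answer. Start with the ethyl member as drawn: `CC[N:6]=[N+:5]=[N-:2].CC(=O)c1ccc([C:3]#[CH:7])cc1>>CC[n:6]1[n:5][n:2][c:3](-c2ccc(C(C)=O)cc2)[cH:7]1`. The azide `CC[N:6]=[N+:5]=[N-:2]` is a chain of three nitrogens. N6 carries the ethyl group, N5 in the middle bears a formal positive charge, and N2 at the far end of the chain bears a formal negative charge and has no other neighbour. The alkyne `[CH:7]#[C:3]c1ccc(C(C)=O)cc1` has C3 and C7 joined by a triple bond. C7 carries a hydrogen, and C3 carries a benzene ring with an acetyl group at the position opposite. That alkyne is the same in all four members, and the labels are the same as well.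

Two bonds form in each member, N6-C7 and N2-C3. The product holds a ring of five atoms, N6, N5, N2, C3 and C7, with the aryl group on C3 and a hydrogen on C7. The group on the azide stays on N6, beside the hydrogen-bearing carbon of the new ring, as in the product of the cyanomethyl member, `CC(=O)c1ccc(-c2cn(CC#N)nn2)cc1`. In the ethyl, methoxymethyl and allyl members the reacting atoms form a ring of five atoms at the transition state.

Beside the ethyl member stand the methoxymethyl member, `COC[N:6]=[N+:5]=[N-:2]`, the cyanomethyl member, `N#CC[N:6]=[N+:5]=[N-:2]`, and the allyl member, `C=CC[N:6]=[N+:5]=[N-:2]`. Each of the four groups joins N6 through a methylene carbon, and that atom is alike in all of them. The difference sits one atom further out. On the methylene stands a methyl group in the ethyl member, a methoxy oxygen in the methoxymethyl member, a cyano carbon in the cyanomethyl member and a vinyl carbon in the allyl member. N2 lies at the other end of the azide chain from all of this. As drawn, the groups fall into two pairs. The ethyl and allyl groups hold carbon and hydrogen alone, the allyl group with a carbon-carbon double bond. The methoxymethyl group adds an oxygen, and the cyanomethyl group adds a nitrogen at the end of a triple bond.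

From these structures, the forecaster reasoned that the acetyl-bearing alkyne would act mainly as the acceptor and the azide as the donor. The forecaster reasoned that the varied group would work chiefly by induction and would tune how good a donor the azide could be. The forecaster expected the plain ethyl group to leave the azide richest in electrons, and it expected the lowest barrier there. The forecaster judged the vinyl unit of the allyl group to be weakly withdrawing, so the allyl barrier should stand just above the ethyl one. The oxygen of the methoxymethyl group was thought to weaken the azide as a donor further, and a still higher barrier would come with it. The forecaster expected the cyano group to deplete the azide most, and that member should carry the highest barrier of the four.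

Now the energies. Here the level is ωB97M-V/def2-TZVP//B3LYP-D3(BJ)/def2-SVP in the gas phase, energies are told in electronic energy and a barrier is measured from the separated molecules, save where something else is named. For the barriers themselves, the blind forecast that the barriers would rise in the order the ethyl member, the allyl member, the methoxymethyl member and the cyanomethyl member stays open: the calculation does not settle it: in rising order of the barrier in electronic energy above the separated molecules at ωB97M-V/def2-TZVP//B3LYP-D3(BJ)/def2-SVP in the gas phase: the cyanomethyl member, 19.6 kcal/mol, and the ethyl member, 19.6 kcal/mol, and the allyl member, 19.7 kcal/mol, and the methoxymethyl member, 19.9 kcal/mol, about the same. Across the series the calculation finds a range of 0.3 kcal/mol between the lowest and the highest value of the barrier in electronic energy above the separated molecules at ωB97M-V/def2-TZVP//B3LYP-D3(BJ)/def2-SVP in the gas phase in the series.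

Which other quantity changes from member to member? Take the reaction energy, one member at a time, each running from the azide and the alkyne to the ring. The ethyl group on N6 goes with a reaction energy for the ethyl member of -76.7 kcal/mol in electronic energy between the separate, relaxed molecules of the two sides at ωB97M-V/def2-TZVP//B3LYP-D3(BJ)/def2-SVP in the gas phase. Next comes a reaction energy for the methoxymethyl member of -75.6 kcal/mol in electronic energy between the separate, relaxed molecules of the two sides at ωB97M-V/def2-TZVP//B3LYP-D3(BJ)/def2-SVP in the gas phase. The cyano group on the methylene carbon goes with a reaction energy for the cyanomethyl member of -74.4 kcal/mol in electronic energy between the separate, relaxed molecules of the two sides at ωB97M-V/def2-TZVP//B3LYP-D3(BJ)/def2-SVP in the gas phase. The vinyl end of the allyl group goes with a reaction energy for the allyl member of -76.4 kcal/mol in electronic energy between the separate, relaxed molecules of the two sides at ωB97M-V/def2-TZVP//B3LYP-D3(BJ)/def2-SVP in the gas phase.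

How far apart do the atoms of each new bond stand at the transition state? Of the two groups made of carbon and hydrogen alone, N2-C3 at the transition state of the ethyl member, 2.30 Å, is longer than N6-C7, 2.12 Å, and N2-C3 at the transition state of the allyl member, 2.28 Å, is longer than N6-C7, 2.13 Å. Of the two groups with oxygen or nitrogen, N2-C3 at the transition state of the methoxymethyl member, 2.28 Å, is longer than N6-C7, 2.12 Å, and N2-C3 at the transition state of the cyanomethyl member, 2.26 Å, is longer than N6-C7, 2.16 Å.

One quantity remains. The bond orders are of Wiberg's kind, in the IAO basis, at B3LYP-D3(BJ)/def2-SVP. How far has each new bond come in these terms? N6-C7 stands at 24% of its change in bond order at the transition state of the ethyl member, and N2-C3 stands at 19% of its change in bond order. For the group with the oxygen, N6-C7 stands at 24% of its change in bond order at the transition state of the methoxymethyl member, and N2-C3 stands at 20% of its change in bond order. For the group with the cyano end, N6-C7 stands at 23% of its change in bond order at the transition state of the cyanomethyl member, and N2-C3 stands at 20% of its change in bond order. For the group with the vinyl end, N6-C7 stands at 23% of its change in bond order at the transition state of the allyl member, and N2-C3 stands at 20% of its change in bond order. Set bond against bond, N6-C7 and N2-C3 are about equally far along at the transition state of the ethyl member, and N6-C7 and N2-C3 are about equally far along at the transition state of the methoxymethyl member. The other pair reads this way: at the transition state of the cyanomethyl member, N6-C7 and N2-C3 are about equally far along, and at the transition state of the allyl member, N6-C7 and N2-C3 are about equally far along. On the place of the saddle point along the path, the transition state is early in all four members.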